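Reading the drawing of `C[c:9]1[c:3](N)[n:7]o[cH:8]1>>C[C:9]1=[C:3](N)[N:7]2O[C@H:8]21`: C3 carries the amino group, C9 next to it carries the methyl group, C8 carries one hydrogen, and N7 and C8 both have the ring oxygen as a neighbour. In this step, as in every member of its class, a carbon-nitrogen bond forms, an aromatic carbon-carbon bond becomes a double bond, an aromatic carbon-carbon bond becomes a single bond, an aromatic carbon-nitrogen bond becomes a single bond, an aromatic carbon-oxygen bond becomes a single bond and an aromatic nitrogen-oxygen bond becomes a single bond; the members are steps that start from one molecule, all from two public data sets and recomputed here. The sorting looks at the changing bonds and at which of them share an atom, at nothing beyond in the molecule; the members hold up to 10 non-hydrogen atoms.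

The reactant is an isoxazole, a five-membered aromatic ring with its oxygen and nitrogen adjacent. Going round from the oxygen, one meets N7, C3, C9 and C8. In the Kekulé form, C3-N7 and C9-C8 are the double bonds, with C3-C9 the single bond between them. The step joins C8 to N7 across the ring: C8-N7 forms. C9-C8 drops to a single bond, C3-N7 drops to a single bond, and C3-C9 rises to a double bond. The product is a fused bicycle with no aromatic ring: a three-membered ring of nitrogen, oxygen and carbon shares an edge with a four-membered ring of one nitrogen and three carbons. That shared edge is the new bond. The amino and methyl groups now stand at the two ends of the new double bond. C8 is a drawn stereocentre bearing hydrogen, the oxygen, C9 and N7, while N7 bears the oxygen, C3 and C8.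

Electronic energies in the gas phase, barriers from the minimum at the reactant end of the path; both levels on geometries from B3LYP-D3(BJ)/def2-SVP. From B3LYP-D3(BJ)/def2-SVP to ωB97M-V/def2-TZVP this step's barrier goes from 95.3 kcal/mol to 93.0 kcal/mol: by -2.3 kcal/mol. The class's own record, 33 steps computed alike: a median move of -3.3 kcal/mol, eight of ten from -4.0 kcal/mol to -2.8 kcal/mol: this step lies over the upper end of that span. The barrier at ωB97M-V/def2-TZVP of a next step computed alike is estimated by its barrier at B3LYP-D3(BJ)/def2-SVP with the class's median added, give or take 0.7 kcal/mol: in the class itself that held for eight of ten or more of the steps. Left as it stands, this step's 95.3 kcal/mol at B3LYP-D3(BJ)/def2-SVP lies 2.3 kcal/mol from its barrier at ωB97M-V/def2-TZVP; the sum with the median, 92.0 kcal/mol, is 1.0 kcal/mol off, outside the allowance. The 33 steps counted include this step.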